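`C[C@H:9]1[CH:4]=[C:1](c2cccc(Cl)c2)[CH2:3][S:8]1(=O)=O`

Read off the drawing before anything else. Both reactants are five-membered rings of S8, C3, C1, C4 and C9, with two oxygens on S8, a methyl group on C9 and a double bond between C1 and C4. The one change is the group on C1: `C[C@H:9]1[CH:4]=[C:1](c2cccc(Cl)c2)[CH2:3][S:8]1(=O)=O` carries 3-chlorophenyl there, `C[Si](C)(C)O[C:1]1=[CH:4][C@@H:9](C)[S:8](=O)(=O)[CH2:3]1` carries trimethylsiloxy. The step, drawn for the 3-chlorophenyl member, is `C[C@H:9]1[CH:4]=[C:1](c2cccc(Cl)c2)[CH2:3][S:8]1(=O)=O>>C/[CH:9]=[CH:4]/[C:1](c1cccc(Cl)c1)=[CH2:3].O=[S:8]=O`. C3-S8 and C9-S8 break, sulfur dioxide leaves and an open-chain diene remains. C1 sits on neither breaking bond. It is bonded to C3, so the group sits on the neighbour of an atom that loses a bond; C9 lies on the other side of C4.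

Open questions for myself: how high is the barrier in each member? Does the swap show up at C3-S8, at C9-S8, or at both? Where does each reaction end?

Convention for these notes: energies are given in electronic energy at ωB97M-V/def2-TZVP//B3LYP-D3(BJ)/def2-SVP in the gas phase and a barrier is counted from the reactant at its lowest located minimum, unless something else is named. Taking the pair in that order, from the trimethylsiloxy member to the 3-chlorophenyl member the barrier in electronic energy above the reactant at its lowest located minimum at ωB97M-V/def2-TZVP//B3LYP-D3(BJ)/def2-SVP in the gas phase goes up by 3.0 kcal/mol, from 29.4 kcal/mol to 32.4 kcal/mol.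

For the transition states, a note on terms: by bond order is meant the Wiberg bond order in the IAO basis, by charge the IAO charge, at B3LYP-D3(BJ)/def2-SVP. C3 is the neighbour of C1. The bond to ask about next is C3-S8: how long is it at each transition state? C3-S8 at the transition state of the trimethylsiloxy member, 2.05 Å, is shorter than that bond at the transition state of the 3-chlorophenyl member, 2.14 Å. What charge does C3 carry there? The charge on C3 at the transition state of the 3-chlorophenyl member, -0.36 e, is more positive than that at the transition state of the trimethylsiloxy member, -0.41 e. Now the other breaking bond and its atoms: the two members are about the same in the C9-S8 distance, the charge on C9 and the charge on S8, all at the transition state. Which breaking bond has come further within each member? C9-S8 is further along than C3-S8 at the transition state of the trimethylsiloxy member, and at the transition state of the 3-chlorophenyl member, C3-S8 is less advanced than C9-S8. Where do the two saddle points stand on the path? The transition state is central in both members.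

Next, the end of the step, with the diene and sulfur dioxide apart: the reaction energy in electronic energy between the separate, relaxed molecules of the two sides at ωB97M-V/def2-TZVP//B3LYP-D3(BJ)/def2-SVP in the gas phase for the 3-chlorophenyl member, 17.9 kcal/mol, is higher than that for the trimethylsiloxy member, 16.6 kcal/mol. Does the C3-S8 distance at the transition state go along with the barrier here?

In this pair the lower barrier in electronic energy above the reactant at its lowest located minimum at ωB97M-V/def2-TZVP//B3LYP-D3(BJ)/def2-SVP in the gas phase goes with the shorter C3-S8 distance at the transition state.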